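I begin with what is drawn. `c12n(cc(F)c1c(N)ncn2)[C@@H]1O[C@H](CO)[C@H]([C@]1(O)[C:6]#[CH:3])O.c1c(ccc(c1)F)C[N:1]=[N+:9]=[N-:2]>>c1cc(C[n:1]2[c:6]([C@]3([C@H](O)[C@@H](CO)O[C@H]3n3c4c(c(ncn4)N)c(F)c3)O)[cH:3][n:2][n:9]2)ccc1F`

In kind, the step is a cycloaddition of an azide to a terminal alkyne that gives the 1,5-triazole.

I read the labels before anything else. On the left, the substrate carries its alkyne on a carbon of the sugar ring, and that same carbon bears a hydroxyl group. C6 is the alkyne carbon attached to the sugar ring. C3 is the terminal alkyne carbon, and it carries the hydrogen. C3-C6 is drawn as a triple bond. In the fluorobenzyl azide, N1 stands on the benzyl carbon, N9 in the middle with a formal plus charge, and N2 at the end with a formal minus charge. On the right, C3-N2 is a new bond and C6-N1 is a new bond. The product carries a new five-membered ring. In that product the benzyl carbon stays on N1 and the sugar ring stays on C6. So the two substituents end up on neighbouring ring atoms.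

Now I turn to the forecast. The forecaster was shown the structures, the changing bonds, the method and what was asked, and no number. The forecaster pictured both new bonds forming in one transition state. It reasoned that the azide and the alkyne would both have to bend from linearity, and that this distortion would be the main cost. The forecaster judged that the alkyne would gain little activation from its carbinol carbon. It expected the fluorobenzyl group to act as a simple alkyl substituent. The forecaster argued that the benzyl carbon beside the quaternary sugar carbon would add to the barrier. It assumed that contacts with the nucleobase in the reactants would be partly lost at the saddle point. The forecaster concluded that the barrier would sit somewhat above that of the simplest azide and alkyne pair. For the geometry, it expected the substituents on C6 and N1 to keep that contact the longer one. It reasoned that the terminal pair, C3 and N2, would come closer.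

Now I commit to the calculation. The origin of both energies and geometries is OrbMol v2 (a neural network potential). The potential was fitted to ωB97M-V with def2-TZVPD. A small network taught on similar steps at the potential's target DFT level corrected both geometries and energies. The measure is gas-phase electronic energy, from the complex of the two partners.

How high is the step? The calculation returns an activation barrier of 22.0 kcal/mol. The blind forecast of 23.0 kcal/mol for the barrier turned out 1.0 kcal/mol too high. The start is one located arrangement of the partners, in one conformer, which need not be the lowest.

And the whole step? Between the two sides I find an energy of reaction of -72.3 kcal/mol, from the first minimum to the last.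

Next I look inside the saddle point. GFN2-xTB supplied charges and Wiberg bond orders. For the two new bonds I read a C3-N2 bond order of 0.30 at the saddle and a C6-N1 bond order of 0.26. The alkyne shows a C3-C6 bond order of 2.56. The azide shows an N1-N9 bond order of 1.48 and an N9-N2 bond order of 2.07.

Now the distances. The product has a C3-N2 distance of 1.35 Å at the path's product end and C6-N1 at 1.35 Å at the end of the path. I go to the saddle point and take the terminal pair. The optimised structure has C3-N2 at 2.10 Å in the transition structure. The forecast of 2.14 Å for C3-N2 proved 0.04 Å too long. I take the other pair. Here the calculation gives C6-N1 of length 2.14 Å at the saddle. The guess of 2.20 Å for C6-N1 lay 0.06 Å too long.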